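Three substituents stand at the reacting atoms of the open-chain reactant, as the drawing shows: `C[C:2]#[N+:9][N-:6]/[C:7](C)=[N:3]/c1cccc(F)c1>>C[c:2]1[n:9][n:6][c:7](C)[n:3]1-c1cccc(F)c1`. The step drawn here, read from left to right, is a ring closure of an N-imidoyl nitrile imine to a 4H-1,2,4-triazole. A methyl group sits on C2, the carbon end of the C2-N9 triple bond, and N9 carries the formal positive charge. N9 is joined to N6, which carries the formal negative charge, and N6 is joined to C7. C7 bears the other methyl group and a double bond to N3. N3 bears a phenyl ring with a fluorine atom at its meta position. The five atoms C2, N9, N6, C7 and N3 make up an open chain with C2 and N3 as its ends. One bond forms as drawn, C2-N3, and it joins these two ends. In a Kekulé drawing of the product, C7-N3 drops to a single bond, N6-C7 rises to a double bond, and C2-N9 is a double bond where the reactant has a triple bond. The product is a neutral five-membered ring, in which C2 now bears its methyl group, N9 and N3, and N3 bears its fluorophenyl ring, C2 and C7. In this class one molecule passes through the saddle point; its barriers here are measured from the reactant at its lowest located minimum, at B3LYP-D3(BJ)/def2-SVP, on that level's own geometries and harmonic frequencies, the gas ideal at 1 atm, 298.15 K. A Gibbs free energy of activation adds to the electronic barrier the changes in zero-point energy, thermal enthalpy and, times minus the temperature, entropy. This step's barrier: 5.2 kcal/mol in electronic energy, 6.6 kcal/mol in free energy; the correction is +1.4 kcal/mol. Among 33 steps of this class the correction runs from +0.4 kcal/mol to +1.2 kcal/mol in four cases of five, with +0.7 kcal/mol as its median; the step told here lies over that range. On a further step of the class add 0.7 kcal/mol to the electronic barrier and keep a margin of 0.5 kcal/mol: that held in at least four of five counted steps. Checked on this step itself: 5.9 kcal/mol from the rule, 6.6 kcal/mol from the calculation, a distance of 0.7 kcal/mol, outside the margin.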